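The reaction `N#CC[C:1](CC#N)=[C:7]=O.C[C:6]#[CH:8]>>C[C:6]1=[CH:8][C:1](CC#N)(CC#N)[C:7]1=O` asks for two new bonds, C1-C8 and C7-C6. In the same step C1-C7 drops to a single bond and C6-C8 drops to a double bond.

What separates the two reactions? Only the pair of groups on C1. In the member drawn above, C1 bears two cyanomethyl groups. In the methoxy member it bears two methoxy groups, as in `CO[C:1](=[C:7]=O)OC`, and the partner `[CH:8]#[C:6]C` stays as it is. The change sits directly on an atom that gains a bond: C1 takes up C1-C8. Three questions are open. How high is the barrier in each member? What does each transition state look like, bond by bond and atom by atom? Where does each reaction end?

The barrier comes first, and energies need a convention. Unless something else is named, an energy here is an electronic energy at ωB97M-V/def2-TZVP on geometries from B3LYP-D3(BJ)/def2-SVP in the gas phase, and a barrier is counted from the separated molecules. In the calculation, going from the methoxy member to the cyanomethyl member raises the barrier in electronic energy above the separated molecules at ωB97M-V/def2-TZVP//B3LYP-D3(BJ)/def2-SVP in the gas phase by 10.1 kcal/mol, from 14.7 kcal/mol to 24.8 kcal/mol. Beside this stands a second pair of barriers: the barrier in electronic energy above the separated molecules at B3LYP-D3(BJ)/def2-SVP in the gas phase for the cyanomethyl member, 18.7 kcal/mol, is higher than that for the methoxy member, 9.5 kcal/mol.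

Now the transition states, with one convention for what is counted there: charges are IAO charges and bond orders are Wiberg bond orders in the IAO basis, at B3LYP-D3(BJ)/def2-SVP. The varied groups stand on C1. The next bond to ask about is C1-C8. Which has come further in each member, C1-C8 or C7-C6? Here C7-C6 is further along than C1-C8 at the transition state of the cyanomethyl member, and C7-C6 is further along than C1-C8 at the transition state of the methoxy member.

How far have the two forming bonds come on average, and where on the path does each transition state stand? The mean share of their change in bond order that the two forming bonds have made at the transition state of the methoxy member, 23%, is smaller than that at the transition state of the cyanomethyl member, 44%. Along the path, the transition state of the cyanomethyl member is central, and the transition state of the methoxy member is early.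

How evenly do the two forming bonds change? The synchronicity at the transition state of the cyanomethyl member, 0.56, is larger than that at the transition state of the methoxy member, 0.43.

What charge sits on the reacting atoms? C1 carries the varied groups, and there the charge on C1 at the transition state of the cyanomethyl member, -0.09 e, is more negative than that at the transition state of the methoxy member, 0.22 e. Next to it, on the atom that bears the oxygen, the charge on C7 at the transition state of the cyanomethyl member, 0.33 e, is more positive than that at the transition state of the methoxy member, 0.25 e. Then come the two reacting carbons of the partner: the charge on C6 at the transition state of the methoxy member, 0.03 e, and that at the transition state of the cyanomethyl member, 0.02 e, are about the same, and the charge on C8 at the transition state of the methoxy member, -0.15 e, is more negative than that at the transition state of the cyanomethyl member, -0.08 e.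

Where does each reaction end? The products are `CC1=CC(CC#N)(CC#N)C1=O` and `COC1(OC)C=C(C)C1=O`, each a four-membered ring with a carbonyl group. The reaction energy in electronic energy between the separate, relaxed molecules of the two sides at ωB97M-V/def2-TZVP//B3LYP-D3(BJ)/def2-SVP in the gas phase for the methoxy member, -59.4 kcal/mol, is lower than that for the cyanomethyl member, -46.2 kcal/mol.

Does the share of bond change made at the transition state go along with the barrier here?

In this pair the lower barrier in electronic energy above the separated molecules at ωB97M-V/def2-TZVP//B3LYP-D3(BJ)/def2-SVP in the gas phase goes with the smaller mean share of their change in bond order that the two forming bonds have made at the transition state.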